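`C[C:5](C#N)=[N+:6]=[N-:9].C[C:1](C1CC1)=[S:3]`

I start with the ring of five atoms where the bonds change: C5, N6, N9, C1 and S3. Here is the step as drawn: `C[C:5](C#N)=[N+:6]=[N-:9].C[C:1](C1CC1)=[S:3]>>C[C@:5]1(C#N)[N:6]=[N:9][C@:1](C)(C2CC2)[S:3]1`.

The step drawn here, read from left to right, is a 1,3-dipolar cycloaddition of a diazo compound to a thiocarbonyl group.

I read the partners. On the left, C5 carries a methyl group and a cyano group. It is double-bonded to N6, and N6 is double-bonded to N9. N6 has a formal plus charge, and N9 has a formal minus charge. On the right, C1 carries a methyl group and a cyclopropyl ring, and it is double-bonded to S3.

Now the bookkeeping. Two bonds form: C5-S3 and N9-C1. C5-N6 drops to a single bond. S3-C1 drops to a single bond. That settles the connectivity.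

The open questions come next. How high is the climb to the saddle point? How far does that figure move when I change the level and keep the geometries? What does a continuum solvent do to it? Where does the step end?

I fix my terms before I touch an energy: unless something else is named, barriers are counted from the separated molecules and given in electronic energy, in the gas phase, at ωB97M-V/def2-TZVP//B3LYP-D3(BJ)/def2-SVP. This saddle point carries a barrier of 9.1 kcal/mol in electronic energy above the separated molecules at ωB97M-V/def2-TZVP//B3LYP-D3(BJ)/def2-SVP in the gas phase.

That is one number for one saddle point. I keep the structures and change the level. With the saddle point and the minima on both sides kept as optimised at B3LYP-D3(BJ)/def2-SVP, the barrier in electronic energy above the separated molecules in the gas phase comes to 5.6 kcal/mol at B3LYP-D3(BJ)/def2-SVP, 4.7 kcal/mol at PBE0-D3(BJ)/def2-SVP, 9.6 kcal/mol at ωB97X-D/def2-SVP, 12.7 kcal/mol at ωB97X-D/def2-TZVP and 9.1 kcal/mol at ωB97M-V/def2-TZVP.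

Next I measure each shift against the level that made the geometry. I begin with the second level on my list. In electronic energy in the gas phase, the change from B3LYP-D3(BJ)/def2-SVP to PBE0-D3(BJ)/def2-SVP//B3LYP-D3(BJ)/def2-SVP moves the barrier, counted from the separated molecules, by 0.9 kcal/mol: the two values count as about the same. I move to the third. In electronic energy in the gas phase, the change from B3LYP-D3(BJ)/def2-SVP to ωB97X-D/def2-SVP//B3LYP-D3(BJ)/def2-SVP raises the barrier, counted from the separated molecules, by 4.0 kcal/mol. I stay with that functional and take its other basis set. In electronic energy in the gas phase, the change from B3LYP-D3(BJ)/def2-SVP to ωB97X-D/def2-TZVP//B3LYP-D3(BJ)/def2-SVP raises the barrier, counted from the separated molecules, by 7.1 kcal/mol.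

The medium comes last. I have two solvents and two continuum models, so I take four shifts one at a time. I begin with the first solvent. At B3LYP-D3(BJ)/def2-SVP, in electronic energy, a conductor-like polarizable continuum model of acetonitrile in place of the gas phase raises the barrier, counted from the separated molecules, by 2.7 kcal/mol. I keep the solvent and change the model. At B3LYP-D3(BJ)/def2-SVP, in electronic energy, the SMD (solvation model based on density) continuum model of acetonitrile in place of the gas phase raises the barrier, counted from the separated molecules, by 2.6 kcal/mol. Now I turn to the second solvent. At B3LYP-D3(BJ)/def2-SVP, in electronic energy, a conductor-like polarizable continuum model of toluene in place of the gas phase raises the barrier, counted from the separated molecules, by 1.4 kcal/mol. Again I change the model. At B3LYP-D3(BJ)/def2-SVP, in electronic energy, the SMD (solvation model based on density) continuum model of toluene in place of the gas phase raises the barrier, counted from the separated molecules, by 1.8 kcal/mol.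

Where does the step lead? It leads to the closed ring `C[C@]1(C#N)N=N[C@](C)(C2CC2)S1`.

The geometry's own level gives a -15.6 kcal/mol reaction energy in electronic energy between the minima at the two ends of the path at B3LYP-D3(BJ)/def2-SVP in the gas phase.

The home level gives a -24.6 kcal/mol reaction energy in electronic energy between the minima at the two ends of the path at ωB97M-V/def2-TZVP//B3LYP-D3(BJ)/def2-SVP in the gas phase.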